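For `C[C@@H:1]1[CH2:7][C:9](c2ccncc2)=[N:5]1>>C/[CH:1]=[N:5]/[C:9](c1ccncc1)=[CH2:7]`, the bond that has to break is C7-C1, and no bond forms between atoms that were apart in the reactant. Three neighbouring bonds must change as well: C7-C9 rises to a double bond, N5-C1 rises to a double bond, and C9-N5 drops to a single bond. The step drawn here, read from left to right, is a four-electron ring opening of a 1-azetine.

The reactant, `C[C@@H:1]1[CH2:7][C:9](c2ccncc2)=[N:5]1`, is a four-membered ring. A methyl group and a hydrogen stand on C1, which is its stereocentre; a pyridine ring stands on C9; C7 carries two hydrogens and no other group. The product, `[CH2:7]=[C:9](/[N:5]=[CH:1]/C)c1ccncc1`, is an open chain: C1 keeps the methyl group and is double-bonded to N5, while C9 keeps the pyridine ring and is double-bonded to the methylene end C7.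

Several questions are open from the drawing alone. How far has C7-C1 stretched when the saddle point is reached? Where do the three neighbouring bonds stand at that point? Does charge gather on either end of the breaking bond? Where between reactant and product does the transition state lie, and how high is it?

Take the breaking bond. The optimised structures have C7-C1 at 1.56 Å at the reactant end of the path and C7-C1 at 2.11 Å at the transition state. This saddle point has a single imaginary frequency of 642i cm-1. For the extent of the change, by bond order is meant the Wiberg bond order in the IAO basis, by charge the IAO charge. In these terms, C7-C1 has made 45% of its change in bond order at the transition state, and the saddle point carries a C7-C1 bond order of 0.57. The neighbouring bonds at this geometry stand at a C7-C9 bond order of 1.31, an N5-C1 bond order of 1.33 and a C9-N5 bond order of 1.51.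

Now the two ends of the breaking bond. The calculation places -0.30 e on C7 at the reactant end of the path and -0.36 e on C7 at the transition state. The other end has 0.03 e on C1 at the reactant end of the path and 0.07 e on C1 at the transition state.

As for the place on the path, the transition state is central, and along the path the bonds change in one stage.

What remains is the height of this point. The level is B3LYP-D3(BJ)/def2-SVP in the gas phase and the energies are given in free energy (low modes after Grimme, 1 atm), unless something else is named; a barrier is counted from the reactant at its lowest located minimum. On the geometries optimised at B3LYP-D3(BJ)/def2-SVP, the saddle point's and those of the minima on both sides, the barrier in free energy (low modes after Grimme, 1 atm) above the reactant at its lowest located minimum in the gas phase comes to 29.5 kcal/mol at B3LYP-D3(BJ)/def2-SVP, 30.5 kcal/mol at B3LYP/6-31G(d), 31.9 kcal/mol at M06-2X/def2-TZVP and 33.5 kcal/mol at ωB97X-D/6-311+G(d,p).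

Does a continuum medium alter this height? Going from the gas phase to the SMD (solvation model based on density) continuum model of acetonitrile at B3LYP-D3(BJ)/def2-SVP, in electronic energy, moves the barrier, counted from the reactant at its lowest located minimum, by 0.8 kcal/mol, which counts as about the same. Going from the gas phase to the SMD (solvation model based on density) continuum model of toluene at B3LYP-D3(BJ)/def2-SVP, in electronic energy, moves the barrier, counted from the reactant at its lowest located minimum, by 0.7 kcal/mol, which counts as about the same.

Where does the step end? The open chain lies at a reaction energy in free energy (low modes after Grimme, 1 atm) between the separate, relaxed molecules of the two sides at B3LYP-D3(BJ)/def2-SVP in the gas phase that comes to -7.2 kcal/mol.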